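`COc1cccc([C:7]#[C:8][CH2:9][N+:1](C)(C)[O-:3])c1`

The bonds to be made and broken are C7-O3 and C9-N1, in the reaction `COc1cccc([C:7]#[C:8][CH2:9][N+:1](C)(C)[O-:3])c1>>COc1cccc([C:7](=[C:8]=[CH2:9])[O:3][N:1](C)C)c1`.

The step drawn here, read from left to right, is a [2,3] shift of propargylamine N-oxides to O-allenyl hydroxylamines.

What is the reactant? Its nitrogen N1 bears a formal positive charge and four substituents: two methyl groups, the methylene carbon C9 and O3, which bears a formal negative charge. C9 links N1 to the alkyne carbon C8. C8 is triply bonded to C7, and C7 carries a benzene ring with a methoxy group meta to the alkyne.

How are the reacting atoms connected? O3, N1, C9, C8 and C7 form an open chain of five atoms, with O3 at one end and C7 at the other. C7-O3 forms between these two ends, and C9-N1 breaks in the same step.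

What becomes of the carbon chain? C7-C8 drops from a triple bond to a double bond, and C8-C9 rises to a double bond. C7, C8 and C9 are then an allene, with C8 at its centre and C9 as a methylene end.

What is the product? It is neutral and carries no formal charges. O3 bridges C7 and N1, and the aryl-bearing carbon C7 has the oxygen as its new substituent.

The zero of every barrier is the reactant at its lowest located minimum; a solvent model enters by single points alone, on the geometries optimised in the gas phase; barriers are told in electronic energy, at B3LYP-D3(BJ)/def2-SVP.

For this step the calculation gives a barrier of 17.0 kcal/mol in a conductor-like polarizable continuum model of acetonitrile and of 15.3 kcal/mol in the SMD (solvation model based on density) continuum model of acetonitrile; that makes a shift of -1.7 kcal/mol.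

Among the steps counted for the class, 36 in all, the median shift of the barrier is -1.1 kcal/mol; eight of ten lie between -1.7 kcal/mol and -0.8 kcal/mol; this step is one of the counted; it lies at the lower edge of that span.

When a further step of the class is taken up, take 1.1 kcal/mol off its barrier in the conductor-like model of acetonitrile to estimate the one in the SMD model of acetonitrile, plus or minus 0.6 kcal/mol (so far does the span reach from its median); the margin is as wide as the shift scatters in the class and says nothing of a model's accuracy; at 0.6 kcal/mol the margin is over half of the median's 1.1 kcal/mol: the rule says which way the barrier shifts rather than how far.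

Taking this step as the case, 17.0 kcal/mol less 1.1 kcal/mol is 15.9 kcal/mol; in the SMD model of acetonitrile the calculation finds 15.3 kcal/mol; the two lie 0.6 kcal/mol apart, inside the margin; had nothing been taken off, 1.7 kcal/mol would lie between the two. On the same geometries the more reliable ωB97M-V/def2-TZVP puts this step's gas-phase barrier 10.0 kcal/mol higher than B3LYP-D3(BJ)/def2-SVP does.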